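The nitrile oxide `CC(C)[C:6]#[N+:3][O-:5]` carries an isopropyl group on C6, the carbon joined to N3 by a triple bond, and its terminal oxygen O5 bears no group. The alkyne `C[C:4]#[C:1]Br` is unsymmetrical: C4 bears a methyl group, C1 bears a bromine atom, and a triple bond joins these two carbons. Two alignments of the partners exist. Each makes one new bond at C6 and one new bond at O5. On the bromo-bearing carbon at carbon path, C6-C1 forms and O5-C4 forms, and the product `C[c:4]1[o:5][n:3][c:6](C(C)C)[c:1]1Br` has its bromine on the ring carbon adjacent to C6. On the bromo-bearing carbon at oxygen path, C6-C4 forms and O5-C1 forms, and the product `C[c:4]1[c:6](C(C)C)[n:3][o:5][c:1]1Br` has its bromine on the ring carbon bonded to O5. In both products C1, C4, C6, N3 and O5 make up a five-membered ring.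

From the structures, the forecaster reasoned that C6 would be the electron-poor end of the nitrile oxide and O5 the electron-rich end. The forecaster argued that bromine would shift the frontier coefficients of the triple bond toward C4 and that C4 would be the better nucleophilic partner for C6. C1 should in turn suit the oxygen, and the methyl group should help in the same direction, though the forecaster was probably mistaken about the methyl group, which tends to make the far carbon, C1, the more nucleophilic one. The forecaster thought that bromine beside the isopropyl group at C6 would cost energy in a tight forming bond, while the oxygen end would tolerate a large neighbour. The forecaster expected that the bromo-bearing carbon at oxygen path would have the lower barrier. The forecaster judged that these preferences would reinforce each other and that a definite gap would separate the two transition states.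

What follows is electronic energy at ωB97M-V/def2-TZVP on geometries from B3LYP-D3(BJ)/def2-SVP in the gas phase, with each barrier counted from the separated molecules, wherever nothing else is named. The blind forecast that the bromo-bearing carbon at oxygen path would have the lower barrier does not hold: the barrier in electronic energy above the separated molecules at ωB97M-V/def2-TZVP//B3LYP-D3(BJ)/def2-SVP in the gas phase on the bromo-bearing carbon at carbon path, 14.4 kcal/mol, is lower than that on the bromo-bearing carbon at oxygen path, 18.0 kcal/mol. As to the size of the separation, the blind forecast of 2.5 kcal/mol for the gap by which the bromo-bearing carbon at oxygen path would lie below the other, both barriers taken in electronic energy above the separated molecules at ωB97M-V/def2-TZVP//B3LYP-D3(BJ)/def2-SVP in the gas phase, came out 6.1 kcal/mol too large.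

The two saddle points now call for a closer look, beginning with their bonds. By bond order is meant the Wiberg bond order in the IAO basis, by charge the IAO charge, at B3LYP-D3(BJ)/def2-SVP. Each transition state holds the reacting atoms in a ring of five atoms. The transition state is early in both paths. Turning to the two forming bonds, at the transition state of the bromo-bearing carbon at carbon path, C6-C1 and O5-C4 are about equally far along. C6-C4 and O5-C1 are about equally far along at the transition state of the bromo-bearing carbon at oxygen path.

With the bonds in view, the energies return. Between the two saddle points, the barrier in electronic energy above the separated molecules at ωB97M-V/def2-TZVP//B3LYP-D3(BJ)/def2-SVP in the gas phase of the bromo-bearing carbon at oxygen path lies 3.6 kcal/mol above that of the bromo-bearing carbon at carbon path. The bromo-bearing carbon at carbon path is favoured over the bromo-bearing carbon at oxygen path, of the paths computed.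

Where do the two transition states agree, and where do they differ? The two paths are about the same in the mean share of their change in bond order that the two forming bonds have made and the synchronicity, all at the transition state. The charges on the reacting atoms offer the contrast. The saddle point that joins C1 to C6 holds 0.04 e on C6 at the transition state of the bromo-bearing carbon at carbon path, beside -0.33 e on O5. Its alkyne carbons hold -0.24 e on C1 and 0.01 e on C4. The saddle point that joins C4 to C6 holds 0.02 e on C6 at the transition state of the bromo-bearing carbon at oxygen path, beside -0.31 e on O5. Its alkyne carbons hold -0.08 e on C4 and -0.17 e on C1.

Turning to the two isomeric products, the reaction energy in electronic energy between the separate, relaxed molecules of the two sides at ωB97M-V/def2-TZVP//B3LYP-D3(BJ)/def2-SVP in the gas phase on the bromo-bearing carbon at oxygen path, -85.0 kcal/mol, is higher than that on the bromo-bearing carbon at carbon path, -88.7 kcal/mol. How do the two barriers stand at the level that supplied the geometries? The barrier in electronic energy above the separated molecules at B3LYP-D3(BJ)/def2-SVP in the gas phase on the bromo-bearing carbon at oxygen path, 13.9 kcal/mol, is higher than that on the bromo-bearing carbon at carbon path, 10.0 kcal/mol.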